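`CC(=O)O/[C:7]([CH:5]=[O:6])=[C:8](\C)[CH3:1]>>CC(=O)O/[C:7](=[CH:5]/[OH:6])[C:8](C)=[CH2:1]`

`C/[C:8]([CH3:1])=[C:7](\c1ncco1)[CH:5]=[O:6]>>C[C:8](=[CH2:1])/[C:7](c1ncco1)=[CH:5]\[OH:6]`

Read from left to right, both reactions drawn here are of one class: each is a [1,5] sigmatropic shift of hydrogen from a methyl group, cis to the carbonyl group, to the oxygen of an enone or enal, giving a dienol.

In both the acetoxy member and the oxazol-2-yl member, the reactant has the same reacting frame: the aldehyde carbon C5, with its oxygen O6, is attached to C7, and C7 is joined by a double bond to C8, which carries two methyl groups. One of these methyl groups holds C1 and its hydrogen H1. In both members, the H1-O6 bond forms and the H1-C1 bond breaks in the same step. Along the chain, C1-C8 rises to a double bond, C8-C7 drops to a single bond, C7-C5 rises to a double bond, and C5-O6 drops to a single bond. The one group that is changed stands on C7: an acetoxy group, bound through its ester oxygen, in the acetoxy member, and an oxazol-2-yl group, bound through a ring carbon, in the oxazol-2-yl member. The oxazole ring has five atoms, among them one nitrogen and one oxygen. C7 is the middle atom of the chain C1, C8, C7, C5, O6, two bonds away from both C1 and O6. Each product is a dienol: O6 carries the former H1 as a hydroxy group, C1 is a methylene end on C8, C8 keeps its other methyl group, and the changed group remains on C7.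

Gaps of 1.0 kcal/mol or less are left uncalled; electronic energy and the gas phase apply to every barrier here; for either member a barrier is the height above the reactant at its lowest located minimum; no structure is optimised anew for either level: the geometries are those of B3LYP-D3(BJ)/def2-SVP.

At B3LYP-D3(BJ)/def2-SVP the barrier is 29.0 kcal/mol for the acetoxy member and 23.8 kcal/mol for the oxazol-2-yl member; between the two lies a gap of 5.2 kcal/mol, the oxazol-2-yl member being the lower.

At B3LYP-D3(BJ)/def2-TZVP the calculation gives 30.7 kcal/mol for the acetoxy member and 24.6 kcal/mol for the oxazol-2-yl member: the oxazol-2-yl member has the lower barrier, by 6.1 kcal/mol.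

The change from B3LYP-D3(BJ)/def2-SVP to B3LYP-D3(BJ)/def2-TZVP moves the acetoxy member's barrier by +1.7 kcal/mol and the oxazol-2-yl member's by +0.8 kcal/mol; taken as the oxazol-2-yl member's barrier less the acetoxy member's, the gap is -5.2 kcal/mol at B3LYP-D3(BJ)/def2-SVP and -6.1 kcal/mol at B3LYP-D3(BJ)/def2-TZVP, a move of 0.9 kcal/mol.

Among 75 counted pairs that 67 reactions of the class form, the same change of level moves a barrier by 1.0 kcal/mol in the median and a pair's gap by 0.2 kcal/mol, sizes without sign; eight of ten gaps move by 0.4 kcal/mol or less; where the gap is called at B3LYP-D3(BJ)/def2-SVP, in 28 pairs, the order holds at B3LYP-D3(BJ)/def2-TZVP in 26, turns in none and is too close to call in 2; the count takes in this pair too.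

When a further pair of the class is taken up, what the gap is at B3LYP-D3(BJ)/def2-SVP serves as the estimate at B3LYP-D3(BJ)/def2-TZVP, and eight of ten stay within 0.4 kcal/mol of that; a single barrier is another matter: its median move, 1.0 kcal/mol, is at least twice the gap's, 0.2 kcal/mol; none of these numbers says how accurate either level is.

Worked on this pair: a move of 0.9 kcal/mol, beyond the allowance of 0.4 kcal/mol; the pair's order holds: the oxazol-2-yl member has the lower barrier at B3LYP-D3(BJ)/def2-SVP and at B3LYP-D3(BJ)/def2-TZVP.

How often such an estimate holds was counted on some computed cases of the class; for further cases it may hold less often.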